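`COC/[CH:2]=[CH:1]/[CH2:4][O:5][CH:9]=[CH2:6]`

C6-C2 forms and O5-C4 breaks in this rearrangement, one carbon-carbon bond made between two chain ends and one carbon-oxygen bond lost in the same step. Around them the bonding shifts along the chain: C9-O5 rises to a double bond, C4-C1 rises to a double bond, C6-C9 drops to a single bond and C1-C2 drops to a single bond.

The molecule in which this happens is `C=COC/C=C/COC`, with labels `COC/[CH:2]=[CH:1]/[CH2:4][O:5][CH:9]=[CH2:6]`. This open chain holds two ether oxygens, and one of them, O5, is among the reacting atoms. O5 is bonded on one side to C9, which carries a double bond to the terminal methylene carbon C6; C9 bears one hydrogen and C6 two. On its other side O5 is bonded to the methylene carbon C4, which is joined to C1. C1 and C2 are the two carbons of the second double bond, each with one hydrogen, and this bond is drawn trans, with C4 on C1 and the methoxymethyl group on C2 on opposite sides. That methoxymethyl group is the one substituent on the reacting atoms; its oxygen stands outside them. The six atoms C1, C2, C4, O5, C6 and C9 make up the ring of the transition state, and that ring is a chair.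

The product is `C=C[C@H](CC=O)COC`, with labels `COC[C@@H:2]([CH2:6][CH:9]=[O:5])[CH:1]=[CH2:4]`. O5 is now the oxygen of an aldehyde, C9 is the aldehyde carbon with its one hydrogen, and C6 is a methylene group between C9 and C2. C1 and C4 form a vinyl group, attached to C2 through C1, with C4 as its terminal methylene. The methoxymethyl group stays on C2, unchanged. C2 has four different neighbours in the product: one hydrogen, the methoxymethyl group, the vinyl group and the two-carbon chain that ends in the aldehyde. It is drawn with one defined configuration, and the reactant has no stereocentre.

For this reaction's class there is a card, counted over 55 reactions that we computed ourselves; as drawn, each is a Claisen-type [3,3]-sigmatropic rearrangement of an allyl vinyl or allyl aryl ether, sulfide or amine, and each has a path that joins its two ends; all of them are computed here along the path that passes through a chair-shaped saddle point, start from a 6-substituted allyl vinyl ether, and vary in the (E) group on the end carbon of the allyl part. At ωB97M-V/def2-TZVP//B3LYP-D3(BJ)/def2-SVP in the gas phase, all energies are electronic; a barrier counts from the minimum at the reactant end of the path. From 31.0 kcal/mol to 32.4 kcal/mol run the middle eight tenths of the card's barriers; the median of all is 31.7 kcal/mol. The card's test on itself: each member is left out in turn and given the median of the others; the mean absolute error is 0.4 kcal/mol, and 100% of the estimates lie within two kcal/mol. This reaction's own estimate, made without it, is 31.7 kcal/mol. Calculated, the barrier is 31.7 kcal/mol. This barrier lies inside the span in which eight of ten of the card's barriers lie. The estimate came out exactly right, to the tenth; the card's mean error is 0.4 kcal/mol. At the saddle point, for C6-C2 eight of ten of the card's reactions have 2.33 Å to 2.39 Å, the card estimates 2.37 Å, and the calculation gives 2.34 Å; for O5-C4 eight of ten of the card's reactions have 1.92 Å to 2.02 Å, the card estimates 1.97 Å, and the calculation gives 1.93 Å. The saddle point is central, judged by how far the bond changes have come.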